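We have two bonds to make in `COC(=O)[N-:8]/[N+:4](C)=[N:1]/C.CCO[C:5]#[CH:3]>>CCO[C:5]1=[CH:3][N:1](C)[N:4](C)[N:8]1C(=O)OC`, namely N1-C3 and N8-C5, and no bond that breaks outright. N1-N4 drops to a single bond, and C3-C5, drawn triple on the left, is drawn double on the right. As drawn, from left to right, this step is a 1,3-dipolar cycloaddition of an azimine to an alkyne.

Let us read the left side atom by atom. N8 carries the ester group and the formal negative charge, N4 carries a methyl group and the formal positive charge, and N1 carries the other methyl group. In the second molecule, C5 carries the ethoxy group and C3 carries the hydrogen. So N1 ends up joined to the hydrogen-bearing carbon and N8 to the ethoxy-bearing carbon, and the product has a five-membered ring of N1, N4, N8, C5 and C3.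

Between these two sides lies a saddle point, where the reacting atoms form a ring of five atoms. The saddle point and the minima on both sides are optimised at B3LYP-D3(BJ)/def2-SVP in the gas phase, and each other level is a single point on those geometries. How high is the barrier at the level of the geometries? And what do the other two levels give for this saddle point?

Unless something else is named, an energy here is an electronic energy at B3LYP-D3(BJ)/def2-SVP in the gas phase, and a barrier is counted from the separated molecules. For our step, the calculation gives a 5.3 kcal/mol barrier in electronic energy above the separated molecules at B3LYP-D3(BJ)/def2-SVP in the gas phase. Now we turn to the single points. The first of them comes out with a 14.1 kcal/mol barrier in electronic energy above the separated molecules at M06-2X/def2-TZVP//B3LYP-D3(BJ)/def2-SVP in the gas phase. The second comes out with a 14.6 kcal/mol barrier in electronic energy above the separated molecules at ωB97X-D/def2-TZVP//B3LYP-D3(BJ)/def2-SVP in the gas phase.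

What about the two ends of the step, the separate starting molecules and the ring product? Here the calculation arrives at a -69.9 kcal/mol reaction energy in electronic energy between the separate, relaxed molecules of the two sides at B3LYP-D3(BJ)/def2-SVP in the gas phase. The first single point yields a -65.5 kcal/mol reaction energy in electronic energy between the separate, relaxed molecules of the two sides at M06-2X/def2-TZVP//B3LYP-D3(BJ)/def2-SVP in the gas phase. The second yields a -66.5 kcal/mol reaction energy in electronic energy between the separate, relaxed molecules of the two sides at ωB97X-D/def2-TZVP//B3LYP-D3(BJ)/def2-SVP in the gas phase.

Back at the board, we set each single-point barrier against the barrier at the level of the geometries. How far apart do they lie? In electronic energy in the gas phase, the change from B3LYP-D3(BJ)/def2-SVP to M06-2X/def2-TZVP//B3LYP-D3(BJ)/def2-SVP raises the barrier, counted from the separated molecules, by 8.8 kcal/mol. For the second single point, in electronic energy in the gas phase, the change from B3LYP-D3(BJ)/def2-SVP to ωB97X-D/def2-TZVP//B3LYP-D3(BJ)/def2-SVP raises the barrier, counted from the separated molecules, by 9.3 kcal/mol.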